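Let us put `CC(C)(C)[C:9]1=[CH:6][CH2:8][O:5][S@@:1](=O)[CH2:3]1` on the board and read what is drawn. We have a ring of six atoms holding sulfur S1 and oxygen O5 side by side. S1 carries one further oxygen outside the ring and is bonded to the methylene carbon C3. C3 is joined to C9, and C9 bears the tert-butyl group. C9 is doubly bonded to C6, which carries one hydrogen, and C6 is joined to the methylene carbon C8, which hangs on O5.

On the product side we have the diene `[CH2:8]=[CH:6][C:9](=[CH2:3])C(C)(C)C` and `O=[S:1]=[O:5]`. So two bonds break: C3-S1 breaks and C8-O5 breaks. C3-C9 rises to a double bond, C6-C8 rises to a double bond, O5-S1 rises to a double bond, and C9-C6 drops to a single bond. At the saddle point the reacting atoms form a ring of six atoms, and its shape is exo. The saddle point and the minima on both sides are optimised at B3LYP-D3(BJ)/def2-SVP; each of the other levels is a single point on those structures.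

What do we want to know? How high is the barrier, and how does the number differ when we keep these structures and go to another level?

We fix our convention before any energy: what follows is electronic energy at B3LYP-D3(BJ)/def2-SVP in the gas phase wherever nothing else is named, with each barrier counted from the reactant at its lowest located minimum.

We take the shifts one level at a time. To begin, in electronic energy in the gas phase, the change from B3LYP-D3(BJ)/def2-SVP to M06-2X/6-31G(d)//B3LYP-D3(BJ)/def2-SVP raises the barrier, counted from the reactant at its lowest located minimum, by 9.2 kcal/mol. Then, in electronic energy in the gas phase, the change from B3LYP-D3(BJ)/def2-SVP to PBE0-D3(BJ)/def2-SVP//B3LYP-D3(BJ)/def2-SVP raises the barrier, counted from the reactant at its lowest located minimum, by 6.0 kcal/mol. To close the round, in electronic energy in the gas phase, the change from B3LYP-D3(BJ)/def2-SVP to ωB97X-D/def2-TZVP//B3LYP-D3(BJ)/def2-SVP raises the barrier, counted from the reactant at its lowest located minimum, by 3.4 kcal/mol.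

Now we write the barriers themselves in that same order of levels: keeping the structures of the saddle point and of the minima on both sides as B3LYP-D3(BJ)/def2-SVP gave them, the barrier in electronic energy above the reactant at its lowest located minimum in the gas phase is 21.7 kcal/mol at B3LYP-D3(BJ)/def2-SVP, 30.9 kcal/mol at M06-2X/6-31G(d), 27.7 kcal/mol at PBE0-D3(BJ)/def2-SVP and 25.1 kcal/mol at ωB97X-D/def2-TZVP.

What does the step cost between the separate molecules of the two sides? At the geometry's own level we find a reaction energy in electronic energy between the separate, relaxed molecules of the two sides at B3LYP-D3(BJ)/def2-SVP in the gas phase that comes to 19.4 kcal/mol. Next on the board stands a reaction energy in electronic energy between the separate, relaxed molecules of the two sides at M06-2X/6-31G(d)//B3LYP-D3(BJ)/def2-SVP in the gas phase that comes to 23.4 kcal/mol. Below it we write a reaction energy in electronic energy between the separate, relaxed molecules of the two sides at PBE0-D3(BJ)/def2-SVP//B3LYP-D3(BJ)/def2-SVP in the gas phase that comes to 27.0 kcal/mol. The final entry is a reaction energy in electronic energy between the separate, relaxed molecules of the two sides at ωB97X-D/def2-TZVP//B3LYP-D3(BJ)/def2-SVP in the gas phase that comes to 10.3 kcal/mol.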